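How much does the barrier of this step depend on the level of theory?

Start with the groups around the reacting atoms in `C=[C:1]([C:9](=O)[C:4](=C)C)[C:2](C)=O>>C=[C:4](C)[C:2](C)=O.C=[C:1]=[C:9]=O`. C1 bears a methylene end and is bonded to two carbonyl carbons, C2 and C9. C2 also carries a methyl group. C9 links C1 to C4, and C4 bears a methylene end and a methyl group. Now read across the arrow. The new bond C2-C4 forms, C9-C4 breaks, C2-C1 breaks, and C9-C1 rises to a double bond. One product is the ketone `C=[C:4](C)[C:2](C)=O`, in which C2 is bonded to C4; the other is the open chain `C=[C:1]=[C:9]=O`, which holds C1 and C9. At the saddle point, the reacting atoms C1, C2, C4 and C9 form a ring of four atoms.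

That saddle point and the minima on both sides were optimised at B3LYP-D3(BJ)/def2-SVP. Every other level here is a single point on those geometries. What, then, is open? What does going to another level do to the barrier of this step? How high is the barrier at each level? And what is the reaction energy at each?

One convention for everything below: unless something else is named, an energy here is an electronic energy at B3LYP-D3(BJ)/def2-SVP in the gas phase, and a barrier is counted from the minimum at the reactant end of the path.

Begin with the level that keeps the basis set of the geometry's own level. In electronic energy in the gas phase, the change from B3LYP-D3(BJ)/def2-SVP to B3LYP/def2-SVP//B3LYP-D3(BJ)/def2-SVP raises the barrier, counted from the minimum at the reactant end of the path, by 2.1 kcal/mol. The next level has a different functional and a different basis set. In electronic energy in the gas phase, the change from B3LYP-D3(BJ)/def2-SVP to M06-2X/def2-TZVP//B3LYP-D3(BJ)/def2-SVP raises the barrier, counted from the minimum at the reactant end of the path, by 2.2 kcal/mol. The last level also differs in both. In electronic energy in the gas phase, the change from B3LYP-D3(BJ)/def2-SVP to ωB97M-V/def2-TZVP//B3LYP-D3(BJ)/def2-SVP raises the barrier, counted from the minimum at the reactant end of the path, by 3.2 kcal/mol.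

With the shifts in hand, we can turn to the heights themselves, starting from the geometry's own level and keeping the same sequence. On the geometries optimised at B3LYP-D3(BJ)/def2-SVP, the saddle point's and those of the minima on both sides, the barrier in electronic energy above the minimum at the reactant end of the path in the gas phase comes to 83.1 kcal/mol at B3LYP-D3(BJ)/def2-SVP, 85.2 kcal/mol at B3LYP/def2-SVP, 85.3 kcal/mol at M06-2X/def2-TZVP and 86.3 kcal/mol at ωB97M-V/def2-TZVP.

Now the reaction energy, in that same sequence. Between the reactant and the products, the optimisation level gives a 38.3 kcal/mol reaction energy in electronic energy between the minima at the two ends of the path at B3LYP-D3(BJ)/def2-SVP in the gas phase. The first single point gives a 37.6 kcal/mol reaction energy in electronic energy between the minima at the two ends of the path at B3LYP/def2-SVP//B3LYP-D3(BJ)/def2-SVP in the gas phase. The second gives a 40.0 kcal/mol reaction energy in electronic energy between the minima at the two ends of the path at M06-2X/def2-TZVP//B3LYP-D3(BJ)/def2-SVP in the gas phase. The third gives a 41.3 kcal/mol reaction energy in electronic energy between the minima at the two ends of the path at ωB97M-V/def2-TZVP//B3LYP-D3(BJ)/def2-SVP in the gas phase.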